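`C[C:3](C)=[O+:5][O-:7].CCCC[OH:1]`

As drawn, two methyl groups sit on C3 of the carbonyl oxide `C[C:3](C)=[O+:5][O-:7]`, and a straight butyl chain sits on O1 of the alcohol `CCCC[OH:1]`, which also carries H1. The product side holds one molecule, the hydroperoxide `CCCC[O:1][C:3](C)(C)[O:5][OH:7]`. The step drawn here, read from left to right, is an addition of the O-H bond of a single water or alcohol molecule across a carbonyl oxide, computed in the gas phase.

In the carbonyl oxide, C3 is doubly bonded to O5; O5 bears a formal positive charge, and the terminal oxygen O7 bears a formal negative charge. The alcohol carries no formal charge. Two bonds form and one breaks. C3-O1 is a new bond, and it links the two molecules of the left side into one. The second new bond, O7-H1, turns the terminal oxygen of the carbonyl oxide into the end of a hydroperoxide group. O1-H1 is lost, and the alcohol oxygen O1 ends up as an ether oxygen, bonded to the butyl chain and to C3. H1 thus stands on a different oxygen on each side of the step. C3-O5 drops to a single bond, and C3 has four bonded partners in the product where it has three in the carbonyl oxide. As drawn, the product bears no formal charge on O5 or on O7.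

A single level serves throughout, B3LYP-D3(BJ)/def2-SVP in the gas phase, for geometries and harmonic frequencies too; both reaction energies are differences between the separate, relaxed molecules of the two sides, product side less reactant side; in this class two molecules become one. This step has an electronic reaction energy of -44.4 kcal/mol; with zero-point energy it stands at -41.1 kcal/mol: a correction of +3.3 kcal/mol. Joining two molecules into one turns part of their free motion into vibrations; each vibration holds zero-point energy even at absolute zero, and the product side carries more of that energy. Across all classes, over 22,029 computed steps in which two molecules become one (none larger than 28 non-hydrogen atoms), the median correction is +4.5 kcal/mol, four in five from +3.4 kcal/mol to +5.6 kcal/mol; where no class is known, add 4.5 kcal/mol to the electronic reaction energy and keep a margin of 1.1 kcal/mol. That margin comes from the classes counted, most of them cycloadditions, and holds less often outside them. Among 95 counted steps of this class the median correction is +3.7 kcal/mol; +2.9 kcal/mol to +4.9 kcal/mol holds four in five; this step lies inside that range. For a further step of the class: add 3.7 kcal/mol to its electronic reaction energy to obtain the one with zero-point energy; margin 1.2 kcal/mol (how far that range reaches from its median); it is the correction's spread that the margin measures: how accurate the reaction energy is at this level is another matter. Worked on this step, the rule by the count of molecules gives -39.9 kcal/mol; computed: -41.1 kcal/mol; 1.2 kcal/mol apart, outside the count's margin of 1.1 kcal/mol. The class's rule yields -44.4 kcal/mol plus 3.7 kcal/mol, that is -40.7 kcal/mol, and leaves 0.4 kcal/mol to the computed -41.1 kcal/mol: inside the class's margin of 1.2 kcal/mol; on this step the class's rule is the closer of the two.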